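`C/[CH:3]=[CH:8]/[CH:4]=[CH:2]/C#N.C[C:7]#[C:9]C#N>>C[C@H:3]1[CH:8]=[CH:4][C@@H:2](C#N)[C:9](C#N)=[C:7]1C`

`CO/[CH:2]=[CH:4]/[CH:8]=[CH:3]/C.C[C:7]#[C:9]C#N>>CO[C@H:2]1[CH:4]=[CH:8][C@@H:3](C)[C:7](C)=[C:9]1C#N`

The two reactions drawn here belong to one class: read from left to right, each is a Diels-Alder reaction with an alkyne as the dienophile.

The one change between the two structures is the group on C2: the cyano member has a cyano group there, the methoxy member a methoxy group. Everything else in the drawings is shared. Each diene is an open chain of four carbons in the order C3, C8, C4, C2, with a methyl group on C3. The partner in both reactions is one alkyne, with a triple bond C7-C9, a methyl group on C7 and a cyano group on C9. In both reactions two new bonds form, C3-C7 and C2-C9. C3-C8 and C4-C2 drop to single bonds, C8-C4 rises to a double bond, and C7-C9 drops to a double bond. The changed group sits directly on a reacting atom: C2 is a diene end that gains a bond to C9. Each product is a six-membered ring of C3, C8, C4, C2, C9 and C7, with methyl groups on C3 and C7 and a cyano group on C9. The cyano member's product has a second cyano group on C2, and the methoxy member's product has its methoxy group there.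

Both media use one set of geometries, optimised in the gas phase; which barrier is the lower is said only for gaps over 1.0 kcal/mol; the numbers compared are electronic energies at B3LYP-D3(BJ)/def2-SVP; a barrier means, for both members, the height above the separated molecules.

In the gas phase one finds a barrier of 21.9 kcal/mol for the cyano member and of 15.4 kcal/mol for the methoxy member: the two lie 6.5 kcal/mol apart, and the methoxy member has the lower barrier.

For the cyano member the barrier in a conductor-like polarizable continuum model of toluene is 21.3 kcal/mol, for the methoxy member it is 15.4 kcal/mol; between the two lies a gap of 5.9 kcal/mol, the methoxy member being the lower.

The change from the gas phase to the conductor-like model of toluene moves the cyano member's barrier by -0.6 kcal/mol and the methoxy member's by 0.0 kcal/mol; taken as the methoxy member's barrier less the cyano member's, the gap is -6.5 kcal/mol in the gas phase and -5.9 kcal/mol in the conductor-like model of toluene, a move of 0.6 kcal/mol.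

Among 210 counted pairs that 233 reactions of the class form, 0.3 kcal/mol is the median size of a barrier's move and 0.2 kcal/mol that of a gap's; eight of ten gaps move by 0.5 kcal/mol or less; of the 135 pairs with a called gap in the gas phase the order is the same in the conductor-like model of toluene for 126, the other way round for none and too close to call for 9; the class's count takes in this pair too.

If a further pair of this class is in question, the gap in the conductor-like model of toluene is usually found within 0.5 kcal/mol of the gap in the gas phase; a barrier by itself moves by 0.3 kcal/mol in the median, more than a gap (0.2 kcal/mol) but less than twice as far; what is counted is what the change of medium does to a pair's gap, not the error of the continuum model.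

For this pair the gap's move is 0.6 kcal/mol: beyond the 0.5 kcal/mol that covers eight cases of ten; the order of the two holds, with the methoxy member the lower in the gas phase as in the conductor-like model of toluene.

How often such an estimate holds was counted on some computed cases of the class; for further cases it may hold less often.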